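`[H]/N=[C:3](/C)[NH:8][C:9](C)(N(C)C)[CH3:5]`

Which bonds change in this step, and what does the calculation give for its barrier? The ring of atoms in which the bonds change holds four atoms at the saddle point, C3, N8, C9 and C5, in the step `[H]/N=[C:3](/C)[NH:8][C:9](C)(N(C)C)[CH3:5]>>C[C:3](=N)[CH3:5].[H]/[N:8]=[C:9](/C)N(C)C`. The class of this step gathers steps that start from one molecule, drawn from two public data sets and recomputed at one level, in each of which, as here, a carbon-carbon bond forms, a carbon-carbon bond breaks, a carbon-nitrogen bond breaks and a carbon-nitrogen single bond becomes a double bond. For the class it counts which bonds change and which of them share an atom, nothing else in the molecule; no member has more than 10 non-hydrogen atoms.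

The reactant is an open-chain molecule, drawn neutral, like both products. C3 is the central carbon of an amidine unit: it bears a methyl group, a double bond to a nitrogen that carries one hydrogen, and a single bond to N8. N8 carries one hydrogen and links C3 to C9. C9 is a saturated carbon bearing N8, a dimethylamino group, a methyl group and C5. C5 is the carbon of a second methyl group on C9, with three hydrogens of its own. In the reactant the four atoms are linked as a chain, C3 to N8, N8 to C9 and C9 to C5, and C3 and C5 share no bond.

C5-C3 forms. C9-C5 breaks, and N8-C3 breaks in the same step. C9-N8 rises to a double bond. The products are two molecules. The new C5-C3 bond gives the imine of acetone, in which C3 bears two methyl groups and the double bond to its nitrogen. The second product is an amidine, in which C9 bears a methyl group and the dimethylamino group and is doubly bonded to N8, which carries one hydrogen.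

The two barriers told here count from the minimum at the reactant end of the path; in this class one molecule passes through the saddle point; all at B3LYP-D3(BJ)/def2-SVP in the gas phase, the geometries and harmonic frequencies too. Vibrations keep half a quantum each even at absolute zero: the zero-point energy; its change on the way to the saddle point goes into the barrier. This step has an electronic barrier of 83.6 kcal/mol; with zero-point energy it stands at 79.4 kcal/mol: a correction of -4.2 kcal/mol. -3.2 kcal/mol is the median correction over 151 of the class's steps, and -4.2 kcal/mol to -2.4 kcal/mol holds four in five of them; the step told here lies at the lower end of that range. For a further step of the class: its electronic barrier less 3.2 kcal/mol, margin 1.0 kcal/mol: enough in at least four of five counted steps. On this step the rule predicts 80.4 kcal/mol, the calculation finds 79.4 kcal/mol, 1.0 kcal/mol away, inside the margin.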